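`F[C:6]1=[CH:9][CH2:5][N:2]=[N:3][C@H:8]1c1ccccc1>>F/[C:6]([CH:9]=[CH2:5])=[CH:8]\c1ccccc1.[N:2]#[N:3]`

`Cl[C:6]1=[CH:9][CH2:5][N:2]=[N:3][C@@H:8]1c1ccccc1>>Cl/[C:6]([CH:9]=[CH2:5])=[CH:8]\c1ccccc1.[N:2]#[N:3]`

The two reactions shown share their class: either one, taken from left to right as drawn, is a retro-Diels-Alder loss of dinitrogen from a 3,6-dihydropyridazine to a diene.

Same in the fluoro member and the chloro member: the left-hand side is one six-membered ring carrying a phenyl group, and two of its ring atoms are adjacent nitrogens joined by a double bond. The right-hand side is two separate molecules, dinitrogen and an open-chain diene with the phenyl group at one end. Reading the labels, the ring on the left runs C6, C9, C5, N2, N3, C8 and back to C6, with a double bond between C6 and C9. Two bonds are gone on the right: C5-N2 and C8-N3. N2-N3 rises to a triple bond in dinitrogen. The carbon chain on the right reads C5, C9, C6, C8: C5-C9 rises to a double bond, C6-C8 rises to a double bond, and C9-C6 drops to a single bond. The one group changed is the halogen: a fluorine atom in the fluoro member, a chlorine atom in the chloro member. On each side it sits on C6, itself an end of both C9-C6 and C6-C8. On the left, C6 stands one bond from C8, the carbon of the broken C8-N3, and two bonds from C5, the carbon of the broken C5-N2.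

What is compared throughout is the electronic reaction energy in the gas phase; for both members the reaction energy is taken between the separate, relaxed molecules of the two sides, right-hand side less left-hand side; lower means more negative or less positive, and a lower member is named only where the two differ by more than 1.0 kcal/mol; the same structures, those optimised at B3LYP-D3(BJ)/def2-SVP, are used at both levels.

The fluoro member has a reaction energy of -45.8 kcal/mol at B3LYP/def2-SVP, the chloro member one of -43.0 kcal/mol; the fluoro member's reaction energy is the lower of the two, by 2.8 kcal/mol.

At B3LYP-D3(BJ)/def2-SVP, -39.6 kcal/mol is computed as the reaction energy of the fluoro member, -37.0 kcal/mol as that of the chloro member, so that the fluoro member lies 2.6 kcal/mol lower.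

Subtracting the fluoro member's reaction energy from the chloro member's gives the energy of a formal exchange: the chloro member's reaction forwards, the fluoro member's backwards.

Putting B3LYP-D3(BJ)/def2-SVP in place of B3LYP/def2-SVP shifts the fluoro member's reaction energy by +6.2 kcal/mol and the chloro member's by +6.0 kcal/mol; that takes the difference from +2.8 kcal/mol to +2.6 kcal/mol: a change of 0.2 kcal/mol.

In this class, where 315 pairs of 253 reactions are counted, one reaction energy shifts by 4.3 kcal/mol and a pair's difference by 0.4 kcal/mol (median sizes); in eight pairs out of ten the difference changes by 0.9 kcal/mol at most; 237 pairs can be ranked at B3LYP/def2-SVP, and at B3LYP-D3(BJ)/def2-SVP the ranking is unchanged in 217, reversed in none and lost, as too close, in 20; this pair is part of that count.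

Given a further pair from this class, estimate the difference at B3LYP-D3(BJ)/def2-SVP by the one at B3LYP/def2-SVP; eight times out of ten the two lie within 0.9 kcal/mol; the lower member stays the lower in 217 of 237 pairs that can be ranked; the 0.4 kcal/mol of a difference compares with 4.3 kcal/mol for a reaction energy on its own: at least double; the accuracy of either level is not what these counts test.

Carried over unchanged, this pair's difference would be off by 0.2 kcal/mol, within the 0.9 kcal/mol allowed; the fluoro member stays the lower member, at B3LYP/def2-SVP and at B3LYP-D3(BJ)/def2-SVP.

How often such an estimate holds was counted on some computed cases of the class; for further cases it may hold less often.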